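Student: In `[CH2-][N+]1=C[C@H](C)N=C1`, what has to happen for it to turn into `Cc1cn(C)cn1`, and what does the saddle point look like?

Tutor: Let us read the drawing with its labels, `C[C@@H:4]1[N:9]=[CH:1][N+:8]([CH2-:6])=[CH:3]1>>C[c:4]1[n:9][cH:1][n:8]([CH3:6])[cH:3]1`. The reactant is a ring of five atoms holding two nitrogens, N8 and N9. N8 carries a formal positive charge and, outside the ring, the methylene carbon C6 with a formal negative charge. C4 is the one saturated carbon of the ring; it bears a methyl group and the hydrogen H4, and its ring neighbours are N9 and C3. C3 in turn is bonded to N8. So C6, N8, C3, C4 and H4 make up the ring of five atoms in which the change takes place.

What must change is then plain. C4-H4 breaks and C6-H4 forms, so that the methylene group on N8 is a methyl group in the product and the formal charges are gone. In the drawn structures the double bonds of the ring are also placed differently on the two sides: C4-C3, single in the reactant, gains double-bond character.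

Now the questions. Where does H4 sit between its two carbons at the saddle point? How much of each bond is there? Is one of the two further along than the other?

On the distances, the calculation gives that C4-H4 at the transition state, 1.43 Å, is shorter than C6-H4, 1.85 Å. For reference, the calculation puts C4-H4 at 1.11 Å in the reactant as the data set optimised it and C6-H4 at 1.10 Å in the product as the data set optimised it.

Distances alone do not tell how much bonding there is, so we turn to bond orders; by bond order is meant the Wiberg bond order in the IAO basis, by charge the IAO charge, at B3LYP-D3(BJ)/def2-SVP on the data set's geometries. The saddle point shows a C4-H4 bond order of 0.51 at the transition state and a C6-H4 bond order of 0.42. Set against the change each bond has to make, C4-H4 has made 44% of its change in bond order, and C6-H4 has made 42% of its change in bond order. On the comparison of the two: at the transition state, C4-H4 and C6-H4 are about equally far along. As to where the saddle point stands between the two sides, the calculation finds that the transition state is central.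

What about the ring bond next to C4? There the calculation gives a C4-C3 bond order of 1.32 at the transition state.

Does H4 carry charge while it sits between the carbons? The calculation gives a charge of 0.14 e on H4 in the reactant as the data set optimised it. At the saddle point it gives a charge of 0.04 e on H4 at the transition state.

Only now the energies, with a word on convention: energies are given in enthalpy at B97-D3/def2-mSVP in the gas phase, unless something else is named, and a barrier is counted from the reactant as the data set optimised it. The saddle point and the energies at B97-D3/def2-mSVP come from the data set of Grambow, Pattanaik and Green, which checked that the motion of the imaginary mode fits the bonds that change and reports no path followed down from the saddle point; ours, on the data set's geometries, are the bond orders, the charges and any energy named at B3LYP-D3(BJ)/def2-SVP. The data set lists this step in the opposite direction: the side told here as the reactant is the one that it lists as the product, and the barrier told here is counted from the data set's own energies of the saddle point and of that side.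

How high is the climb? The calculation gives a barrier in enthalpy at B97-D3/def2-mSVP in the gas phase (above the reactant as the data set optimised it) that comes to 48.9 kcal/mol. How do the two sides compare? The calculation gives a reaction energy of -49.7 kcal/mol in enthalpy at B97-D3/def2-mSVP in the gas phase (between the two sides as the data set optimised them). And for the way back it gives a reverse barrier of 98.6 kcal/mol in enthalpy at B97-D3/def2-mSVP in the gas phase (above the product as the data set optimised it).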